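Begin with the carbons that have to react. In `FC(F)(F)c1ccc(-[c:11]2[n:5][n:2][cH:1][n:9][n:10]2)cc1` the ring holds four nitrogens and two carbons, and those two carbons carry different things: C11 bears a phenyl ring with a trifluoromethyl group para to it, and C1 bears a hydrogen. This molecule is an aryl tetrazine. In `CO[C:8]#[CH:4]`, a methoxy alkyne, the two ends of the triple bond differ as well: C8 bears a methoxy group through its oxygen, and C4 bears a hydrogen. The right side of the reaction is a single molecule, `CO[C:8]1=[CH:4][C@@:11]2(c3ccc(C(F)(F)F)cc3)[N:5]=[N:2][C@@H:1]1[N:9]=[N:10]2`. As drawn, from left to right, this step is a Diels-Alder reaction of an azine with an alkyne. Two new carbon-carbon bonds appear on the product side: C11-C4 joins the aryl-bearing ring carbon to the hydrogen end of the alkyne, and C1-C8 joins the ring carbon with the hydrogen to the methoxy end. No atom leaves either molecule, and no connection between two atoms is gone from the drawing. C4-C8 is a triple bond on the left and a double bond on the right. The old ring is drawn with alternating aromatic bonds on the left. On the right, C11-N5, C11-N10, N2-C1 and N9-C1 are single bonds, while N5-N2 and N10-N9 are double bonds. C11 and C1 are now bridgeheads, linked by three bridges of two atoms each: C4-C8, N5-N2 and N10-N9. The aryl group stands on bridgehead C11, and the methoxy group stands on the alkene carbon C8, next to bridgehead C1. The class is one in which two molecules become one; a single level serves throughout, B3LYP-D3(BJ)/def2-SVP in the gas phase, for geometries and harmonic frequencies too; both reaction energies are differences between the separate, relaxed molecules of the two sides, product side less reactant side; free energies are for ideal gases at 298.15 K, each species at 1 atm; the entropy term of a correction is minus that temperature times the change of entropy, so a loss of entropy gives it a plus sign. This step has an electronic reaction energy of -44.0 kcal/mol; in free energy it stands at -27.2 kcal/mol: a correction of +16.8 kcal/mol. The entropy term alone comes to +14.8 kcal/mol: the product is one molecule where two moved and turned freely, and that motion is now vibration; the remaining +2.0 kcal/mol of the correction comes from zero-point energy and thermal enthalpy. Over 30,148 computed steps of every class in which two molecules become one (up to 28 non-hydrogen atoms), the correction has a median of +18.1 kcal/mol, and four in five lie between +16.0 kcal/mol and +19.8 kcal/mol; where no class is known, the rule by the count of molecules serves: add 18.1 kcal/mol to the electronic reaction energy and keep a margin of 2.1 kcal/mol. That count is mostly of cycloadditions, though, and a whole class of any kind can lie outside its margin, often at about 15 kcal/mol. Among 182 counted steps of this class the median correction is +17.7 kcal/mol; +15.7 kcal/mol to +19.3 kcal/mol holds four in five; this step lies inside that range. To estimate the reaction energy in free energy of a further step of this class, add 17.7 kcal/mol to its electronic reaction energy and allow a margin of 2.0 kcal/mol, the greatest distance from the median inside that range; at least four in five of the counted steps lie within it; both margins are on the correction between the two kinds of energy, neither on the level's own error. Worked on this step, the rule by the count of molecules gives -25.9 kcal/mol; the calculation has -27.2 kcal/mol; the two lie 1.3 kcal/mol apart, inside the count's margin of 2.1 kcal/mol. By the class's rule the estimate is -44.0 kcal/mol plus 17.7 kcal/mol, or -26.3 kcal/mol: a gap of 0.9 kcal/mol to the computed -27.2 kcal/mol, inside that rule's margin of 2.0 kcal/mol; here the class's rule comes nearer.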